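`FC(F)(F)[C:6]#[N+:4][S-:9].C[C:8](C)=[CH:2]CC#N>>C[C:8]1(C)[C:6](C(F)(F)F)=[N:4][S:9][C@H:2]1CC#N`

`N#CC[C:6]#[N+:4][S-:9].C[C:8](C)=[CH:2]CC#N>>C[C:8]1(C)[C:6](CC#N)=[N:4][S:9][C@H:2]1CC#N`

Read from left to right, both reactions drawn here are of one class: each is a 1,3-dipolar cycloaddition of a nitrile sulfide to an alkene.

The single change between the two structures lies on C6 of the nitrile sulfide, an atom that gains a bond in the reaction: the trifluoromethyl member carries a trifluoromethyl group there, and the cyanomethyl member carries a cyanomethyl group, whose methylene carbon is bonded to C6 and bears a cyano group. In each nitrile sulfide the chain runs from that group through C6 to N4 and on to S9, with a triple bond C6-N4, a formal positive charge on N4 and a formal negative charge on S9. Both members share one alkene. Its double bond joins C8, which bears two methyl groups, to C2, which bears one hydrogen and a cyanomethyl group of its own. Two bonds form in each reaction: C6-C8 and S9-C2. No bond breaks. C6-N4 drops to a double bond, and C8-C2 drops to a single bond. Each product holds a neutral five-membered ring of three carbon atoms, one nitrogen atom and one sulfur atom. The two methyl groups stay on C8. The product of the cyanomethyl member bears a cyanomethyl group on both C6 and C2.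

The geometries come from the gas phase for both media; a barrier means, for both members, the height above the separated molecules; the kind of energy and the level stay the same throughout: electronic energy, at B3LYP-D3(BJ)/def2-SVP; gaps of 1.0 kcal/mol or less are left uncalled.

The barriers in the gas phase are 2.2 kcal/mol for the trifluoromethyl member and 2.3 kcal/mol for the cyanomethyl member: the two lie 0.1 kcal/mol apart, too close to call.

In a conductor-like polarizable continuum model of toluene the calculation gives 3.0 kcal/mol for the trifluoromethyl member and 5.2 kcal/mol for the cyanomethyl member: the trifluoromethyl member has the lower barrier, by 2.2 kcal/mol.

The trifluoromethyl member's barrier moves by +0.8 kcal/mol from the gas phase to the conductor-like model of toluene, the cyanomethyl member's by +2.9 kcal/mol; taken as the cyanomethyl member's barrier less the trifluoromethyl member's, the gap is +0.1 kcal/mol in the gas phase and +2.2 kcal/mol in the conductor-like model of toluene, a move of 2.1 kcal/mol.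

Over 522 counted pairs, made of 364 reactions of this class, the sizes of the moves have these medians: 1.5 kcal/mol for a barrier, 0.3 kcal/mol for a gap; for eight of ten gaps the move is 0.6 kcal/mol or less; 284 of the pairs have a gap that is called in the gas phase: in the conductor-like model of toluene the order is kept in 258 of these, turned round in none and too close to call in 26; this pair is one of those counted.

Where a further pair of the class comes in, the gap in the conductor-like model of toluene is estimated as the gap in the gas phase, plus or minus 0.6 kcal/mol in eight cases of ten; a barrier by itself moves by 1.5 kcal/mol in the median, at least twice as far as a gap (0.3 kcal/mol); these numbers are on the change of medium alone, not on how true the continuum model is.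

This pair's own move of the gap, 2.1 kcal/mol, lies beyond the 0.6 kcal/mol that covers eight cases of ten; in the gas phase the two are too close to call; in the conductor-like model of toluene the trifluoromethyl member has the lower barrier.

How often such an estimate holds was counted on some computed cases of the class; for further cases it may hold less often.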